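`CC[C@@:1]1(c2cc(F)cc(F)c2)[CH2:8][C:7](=O)[O:3]1>>CC[C:1](c1cc(F)cc(F)c1)=[O:3].O=[C:7]=[CH2:8]`

`CC[C@@:1]1(C(F)F)[CH2:8][C:7](=O)[O:3]1>>CC[C:1](C(F)F)=[O:3].O=[C:7]=[CH2:8]`

The two reactions shown share their class: either one, taken from left to right as drawn, is a [2+2] cycloreversion of a beta-lactone to a ketene and a carbonyl compound.

Both members have the same core on the left-hand side: a four-membered ring of C1, C8, C7 and O3, with an ethyl group on C1 and a carbonyl oxygen on C7. Both also have ketene on the right-hand side, built from C8, C7 and that carbonyl oxygen. Each left-hand side is a single molecule, and each right-hand side is two: ketene and a ketone. The ketone holds C1 and O3. The ring is gone on the right-hand side, in the same way in both members: C8-C1 breaks and O3-C7 breaks. Of the two ring bonds that remain, C8-C7 rises to a double bond, the carbon-carbon bond of ketene, and C1-O3 rises to a double bond, the carbonyl of the ketone. The one group that is changed stands on C1, an atom whose bonds change: a 3,5-difluorophenyl group in the 3,5-difluorophenyl member, a difluoromethyl group in the difluoromethyl member. It stands on C1 on both sides of the arrow, first as a substituent on the ring carbon and then as a substituent on the carbonyl carbon of the ketone. In the difluoromethyl member, both fluorine atoms sit on the carbon bonded to C1. In the 3,5-difluorophenyl member, they sit on the two meta carbons of the benzene ring bonded to C1.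

The reaction energies compared come from the single level B3LYP-D3(BJ)/def2-SVP, for the gas phase; both reaction energies are defined alike: the difference between the separate, relaxed molecules of the two sides, with the left-hand side subtracted; reaction energies are ranked with their signs, the more negative being the lower, and not ranked at 1.0 kcal/mol or less apart; structures are not part of the comparison: reactants and products are those of B3LYP-D3(BJ)/def2-SVP, and so are the harmonic frequencies; each free energy is that of ideal gases at 1 atm and 298.15 K; one molecule ends as two in both reactions: translation and rotation are gained at the cost of vibration, a gain of entropy that the free energy counts and the electronic energy does not.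

The 3,5-difluorophenyl member has a reaction energy of 26.3 kcal/mol in electronic energy, the difluoromethyl member one of 32.1 kcal/mol; the 3,5-difluorophenyl member's reaction energy is the lower of the two, by 5.8 kcal/mol.

For the reaction energy in free energy the calculation returns 9.1 kcal/mol for the 3,5-difluorophenyl member and 13.8 kcal/mol for the difluoromethyl member; the 3,5-difluorophenyl member's reaction energy is the lower of the two, by 4.7 kcal/mol.

Run the difluoromethyl member's reaction forwards and the 3,5-difluorophenyl member's backwards, on paper: the energy of that exchange is the difluoromethyl member's reaction energy less the 3,5-difluorophenyl member's.

From electronic energy to free energy, -17.2 kcal/mol is the shift of the 3,5-difluorophenyl member's reaction energy and -18.3 kcal/mol that of the difluoromethyl member's; that takes the difference from +5.8 kcal/mol to +4.7 kcal/mol: a change of 1.1 kcal/mol.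

Within the class (170 counted pairs from 138 reactions), the median sizes are 17.6 kcal/mol for the shift of a reaction energy and 0.6 kcal/mol for the change of a difference; in eight pairs out of ten the change stays at 1.1 kcal/mol or less; 136 pairs can be ranked in electronic energy, and in free energy the ranking is unchanged in 124, reversed in none and lost, as too close, in 12; that count includes this pair.

On a further pair from this class, no correction is applied: the difference in electronic energy is taken over in free energy, and eight times out of ten that misses by 1.1 kcal/mol or less; the ranking is kept in 124 of 136 ranked pairs; for a single reaction energy the median shift is 17.6 kcal/mol, two times the difference's 0.6 kcal/mol or more; the accuracy of the harmonic treatment is not what these counts test.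

In this pair the difference changes by 1.1 kcal/mol, within the rule's 1.1 kcal/mol; in electronic energy as in free energy, the lower reaction energy belongs to the 3,5-difluorophenyl member.

How often such an estimate holds was counted on some computed cases of the class; for further cases it may hold less often.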